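The forecaster thought at once of a ring that expels its sulfur dioxide in one motion. I start from the same drawing, `O=[S:1]1(=O)[CH2:5][CH:7]=[C:4](c2ccccc2F)[CH2:2]1`. It is a five-membered ring. S1 carries two oxygens and is bonded to two methylene carbons, C5 and C2. C5 is bonded to C7. C7 and C4 share the ring's double bond. C4 carries the fluorophenyl group and is bonded to C2. The products are `O=[S:1]=O` and the diene `[CH2:5]=[CH:7][C:4](=[CH2:2])c1ccccc1F`. So I know what has to happen. C5-S1 breaks. C2-S1 breaks. C5-C7 rises to a double bond. C4-C2 rises to a double bond. C7-C4 drops to a single bond.

Now the forecast, step by step. The forecaster reasoned that the cost of the step would lie in stretching the two carbon-sulfur bonds. It reasoned that such a ring should open only on strong heating, and that the barrier should be set accordingly. The forecaster argued that the aryl group on C4 could conjugate with the growing C4-C2 double bond, and that this should take a little off the barrier. The forecaster inferred that the same conjugation should make the saddle point lopsided. It expected C2-S1 to be the bond stretched further, and it expected C5-S1 to be the shorter of the two. The forecaster judged that both bonds would be roughly midway through breaking, so it expected a central transition state.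

I turn to the computed structures and take geometry before energy. I need a starting length for each bond. The optimised ring has a C5-S1 distance of 1.84 Å at the reactant end of the path and a C2-S1 distance of 1.84 Å. Next I go to the saddle point, which is characterised by a single imaginary frequency of 289i cm-1. I take the bond to the unsubstituted side of the ring. The calculation finds a C5-S1 distance of 2.44 Å at the transition state. On this length, the forecast of 2.30 Å for C5-S1 was 0.14 Å too short, which counts as a hit. Then the bond next to the aryl-bearing carbon. Here the saddle point has a C2-S1 distance of 2.17 Å. The forecast of 2.45 Å for C2-S1 was 0.28 Å too long. The guess that C2-S1 would be stretched further than C5-S1 does not hold.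

Lengths are one measure. I also want to know how much bonding is left. A convention comes in here: the charges are IAO charges and the bond orders are of Wiberg's kind, in the IAO basis, at B3LYP-D3(BJ)/def2-SVP. For the two bonds to sulfur, the bond order of C5-S1 at the transition state, 0.28, is smaller than that of C2-S1, 0.43. In terms of progress, C5-S1 has made 62% of its change in bond order at the transition state, and C2-S1 has made 45% of its change in bond order. The carbon skeleton is changing in the same step. I read a bond order of 1.45 for C5-C7, a bond order of 1.29 for C4-C2 and a bond order of 1.42 for C7-C4. I ask how the whole set of changes is spread over the path, and along the path the bonds change in one stage. The calculation also assigns a synchronicity of 0.84 at the transition state. What about the motion at the top itself? C5-S1 makes up 52% of the stretching of the two breaking bonds in the imaginary mode. That leaves the question of where on the path the saddle point stands. On average the two breaking bonds stand at 54% of their change in bond order at the transition state. As to its position, the blind forecast that the transition state would be central holds: the transition state is central.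

Only the energy is left. I fix the convention before I quote anything: energies are given in electronic energy at ωB97M-V/def2-TZVP//B3LYP-D3(BJ)/def2-SVP in the gas phase, unless something else is named, and a barrier is counted from the reactant at its lowest located minimum. The products come out with a reaction energy of 18.3 kcal/mol in electronic energy between the separate, relaxed molecules of the two sides at ωB97M-V/def2-TZVP//B3LYP-D3(BJ)/def2-SVP in the gas phase. The climb to the saddle point is a 33.5 kcal/mol barrier in electronic energy above the reactant at its lowest located minimum at ωB97M-V/def2-TZVP//B3LYP-D3(BJ)/def2-SVP in the gas phase. For that height, the blind forecast of 32.0 kcal/mol for the barrier in electronic energy above the reactant at its lowest located minimum at ωB97M-V/def2-TZVP//B3LYP-D3(BJ)/def2-SVP in the gas phase was 1.5 kcal/mol too low, which counts as a hit.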